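What happens, bond by bond, in the step `O=[C:9]=[C:3](F)F.N#C[C:4]#[CH:8]>>N#C[C:4]1=[CH:8][C:9](=O)[C:3]1(F)F`, and how high is its barrier?

C3-C4 and C9-C8 have to form. C3-C9 drops to a single bond, and C8-C4 goes from a triple bond in the drawing to a double bond. The step drawn here, read from left to right, is a [2+2] cycloaddition of a ketene with an alkyne to a cyclobutenone. Partner A is `O=[C:9]=[C:3](F)F`, which bears C3 and C9, and partner B is `[CH:8]#[C:4]C#N`, which bears C4 and C8. Each new bond therefore joins a carbon of partner A to a carbon of partner B. Two fluorine atoms sit on C3 and the oxygen sits on C9, while C4 carries the cyano group and C8 carries a hydrogen. The product holds a four-membered ring, with the carbonyl group and the two fluorine atoms on neighbouring ring carbons.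

The open questions concern the two new bonds. Do they form in step, and how far has each come at the top of the path? The optimised saddle point shows lengths of 2.93 Å for C3-C4 and 2.01 Å for C9-C8 at the transition state. The calculation also finds a single imaginary frequency of 402i cm-1, and in that mode C9-C8 makes up 98% of the stretching of the two forming bonds in the imaginary mode. To put the progress of each bond in figures, the charges are IAO charges and the bond orders are of Wiberg's kind, in the IAO basis, at B3LYP-D3(BJ)/def2-SVP. C9-C8 has made 32% of its change in bond order at the transition state, while C3-C4 has made 9% of its change in bond order. For the two drawn multiple bonds, the transition state has a bond order of 1.44 for C3-C9 and a bond order of 2.41 for C8-C4. As for the sequence, along the path C9-C8 changes before C3-C4, and the path runs in two stages through a single transition state, with no minimum between them. Where does this point lie between the two ends of the path? The saddle point is early.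

Two frontier orbital pairs link the partners. Which gap is the narrower one? The gap from the HOMO of partner A to the LUMO of partner B at B3LYP-D3(BJ)/def2-SVP, 4.9 eV, is smaller than the gap from the HOMO of partner B to the LUMO of partner A at B3LYP-D3(BJ)/def2-SVP, 5.9 eV. And which partner gives electrons at the saddle point? Partner B has given up 0.07 e of charge at the transition state, and partner A has taken up 0.07 e of charge at the transition state.

How high is the barrier? Here, unless something else is named, barriers are counted from the complex of the two partners and given in electronic energy, in the gas phase, at PBE0-D3(BJ)/def2-TZVP//B3LYP-D3(BJ)/def2-SVP. The climb comes out as a 9.8 kcal/mol barrier in electronic energy above the complex of the two partners at PBE0-D3(BJ)/def2-TZVP//B3LYP-D3(BJ)/def2-SVP in the gas phase. What does it cost to bend each partner into shape? The 11.1 kcal/mol of electronic energy to distort partner A, the 3.4 kcal/mol of electronic energy to distort partner B and the electronic interaction energy of -7.0 kcal/mol between them add up to the barrier of 7.5 kcal/mol in electronic energy above the separated molecules at B3LYP-D3(BJ)/def2-SVP in the gas phase. Where does the step end? The path closes with a reaction energy of -71.8 kcal/mol in electronic energy between the minima at the two ends of the path at PBE0-D3(BJ)/def2-TZVP//B3LYP-D3(BJ)/def2-SVP in the gas phase.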